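Which bonds have to be made and broken in `C1CC1[S@:2]([S:6][CH3:1])=[O:5]>>[CH2:1]=[S:6].C1CC1[S:2][OH:5]`, and what is each molecule on its two sides?

The step drawn here, read from left to right, is a syn elimination of a thiosulfinate over five centres, giving a thiocarbonyl compound and a sulfenic acid.

H1-O5 has to be made, while H1-C1 and S6-S2 have to be broken; H1 passes from C1 to O5. C1-S6 rises to a double bond. The reactant, `[CH3:1][S:6][S@:2](=[O:5])C1CC1`, is a thiosulfinate. Its methyl carbon C1 carries three hydrogens, H1 among them, and is bonded to S6, which is bonded to S2. S2 is drawn as a stereocentre and bears a cyclopropyl group and O5, the latter by a double bond. The product side holds two molecules. One, `[CH2:1]=[S:6]`, is thioformaldehyde, with two hydrogens on C1 and no further partner on S6. The other, `[OH:5][S:2]C1CC1`, is cyclopropyl sulfenic acid: S2 has two neighbours, the cyclopropyl group and O5, both by single bonds, and bears no stereo mark, and O5 carries the former H1.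

The comparison is of electronic energies in the gas phase; one set of geometries, optimised at B3LYP-D3(BJ)/def2-SVP, serves both levels; a reaction energy is the difference between the separate, relaxed molecules of the two sides.

From M06-2X/def2-TZVP to ωB97M-V/def2-TZVP this step's reaction energy goes from 25.6 kcal/mol to 26.3 kcal/mol; that is a shift of +0.7 kcal/mol.

Within the class, over 96 counted steps, the shift has its median at +1.5 kcal/mol; +0.9 kcal/mol to +2.0 kcal/mol holds eight of ten; this step, one of those counted, lies under that span.

On a further step of the class, the estimate of the reaction energy at ωB97M-V/def2-TZVP is the value at M06-2X/def2-TZVP plus 1.5 kcal/mol; 0.6 kcal/mol is the margin (how far that span reaches from its median); it is the shift's spread that the margin measures: how near either level comes to the true value is another matter.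

Worked on this step, 25.6 kcal/mol plus 1.5 kcal/mol makes 27.1 kcal/mol, against 26.3 kcal/mol at ωB97M-V/def2-TZVP; the difference, 0.8 kcal/mol, is outside the margin; taken over unchanged, the value at M06-2X/def2-TZVP would lie 0.7 kcal/mol from the one at ωB97M-V/def2-TZVP: closer than the rule's estimate.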